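Here is the molecule as drawn, with the reacting atoms numbered: `O=[C:1]([N:9]=[N+:3]=[N-:8])[C:4]1(c2cccc(Cl)c2)CC1`. Read it from the carbonyl group. C1 carries the oxygen and has two other neighbours. One is N9, which belongs to the azide chain that runs N9, N3, N8, with a formal plus on N3 and a formal minus on N8. The other is C4, a carbon of a three-membered ring, and C4 also bears a chlorophenyl group. At this end of the path no bond has started to change: N9 is bonded to C1, C4 is bonded to C1, and there is no bond between C4 and N9.

The whole change, as drawn, is `O=[C:1]([N:9]=[N+:3]=[N-:8])[C:4]1(c2cccc(Cl)c2)CC1>>[N:8]#[N:3].O=[C:1]=[N:9][C:4]1(c2cccc(Cl)c2)CC1`. As drawn, from left to right, this step is a Curtius rearrangement.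

Comparing the two sides of that scheme atom by atom tells me what has to happen. Two bonds break, C4-C1 and N9-N3, and one new bond forms, C4-N9. So the ring carbon C4 leaves C1 and ends up on N9. On top of that, C1-N9 rises to a double bond, which gives the isocyanate `O=[C:1]=[N:9][C:4]1(c2cccc(Cl)c2)CC1`, and N3 and N8 leave as nitrogen, `[N:8]#[N:3]`, with N3-N8 rising to a triple bond. The three-membered ring and the chlorophenyl group stay on C4 on both sides of the scheme, and the oxygen stays on C1.

For anyone planning to make this isocyanate, the open questions are plain ones. How high is the barrier? Where along the path does the transition state lie? And do the bonds change together or one after the other?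

For the figures that come, the level is B3LYP-D3(BJ)/def2-SVP in the gas phase and the energies are given in electronic energy, unless something else is named; a barrier is counted from the minimum at the reactant end of the path. The charges are IAO charges and the bond orders are of Wiberg's kind, in the IAO basis.

Three links are worth watching from here on: the new one between C4 and N9, and the two that have to go, C4-C1 and N9-N3. Look at these three at a point near the start of the stretch. 3% into the stretch of the path in which the bonds change, the electronic energy at B3LYP-D3(BJ)/def2-SVP in the gas phase stands at 15.8 kcal/mol above the minimum at the reactant end of the path; C4-N9 is 2.38 Å long (bond order 0.02), C4-C1 is 1.54 Å long (0.91), N9-N3 is 1.39 Å long (1.26).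

Next, the top of the climb. Where does it lie? The transition state comes at 23% of the stretch of the path in which the bonds change. Judged by how far the bond changes have come, the transition state is early. And how high is it? The climb comes out as a 37.1 kcal/mol barrier in electronic energy above the minimum at the reactant end of the path at B3LYP-D3(BJ)/def2-SVP in the gas phase. Beside it stands a 29.3 kcal/mol barrier in electronic energy above the minimum at the reactant end of the path at ωB97M-V/def2-TZVP//B3LYP-D3(BJ)/def2-SVP in the gas phase.

Which of the three bonds has moved furthest at that top? At the transition state, C4-N9 is less advanced than N9-N3, and at the transition state, C4-C1 is less advanced than N9-N3.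

Now the sequence along the whole path. Along the path N9-N3 changes before C4-N9, and along the path C4-C1 lags behind N9-N3. Along the path C4-C1 and C4-N9 change together. Along the path the bonds change in one stage. How far along does each bond do its changing? N9-N3 is half changed at 17% of the stretch of the path in which the bonds change; C4-C1 is half changed at 43% of that stretch; C4-N9 is half changed at 48% of that stretch.

Now move on along the path, past the top. Look at what joins C4 to N9 there, and at what joins C4 to C1. 98% into the stretch of the path in which the bonds change, the electronic energy at B3LYP-D3(BJ)/def2-SVP in the gas phase stands at 27.5 kcal/mol below the minimum at the reactant end of the path; C4-N9 is 1.49 Å long (bond order 0.88), C4-C1 is 2.12 Å long (0.06), N9-N3 is 2.75 Å long (0.01). At 98% of that stretch the path is not yet at its end: the energy there lies 17.2 kcal/mol above the minimum at the product end of the path. The calculation gives a reaction energy in electronic energy between the minima at the two ends of the path at B3LYP-D3(BJ)/def2-SVP in the gas phase that comes to -44.7 kcal/mol. This step's reaction energy is better taken from ωB97M-V/def2-TZVP, which on the same geometries gives -52.8 kcal/mol.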